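Which bonds have to be made, and which have to give up bond order, in `C[CH:4]=[N+:5]=[N-:2].C/[CH:8]=[CH:7]/C=O>>C[C@H:4]1[N:5]=[N:2][C@H:7](C=O)[C@H:8]1C`? The step drawn here, read from left to right, is a 1,3-dipolar cycloaddition of a diazo compound to an alkene. Two bonds form, C4-C8 and N2-C7, and no pair of bonded atoms comes apart. Diazoethane, `C[CH:4]=[N+:5]=[N-:2]`, has a chain of three heavy atoms, C4, N5 and N2, with a methyl group and one hydrogen on C4. As drawn, the formal positive charge stands on the central atom N5 and the formal negative charge on the terminal atom N2. Its partner is crotonaldehyde, `C/[CH:8]=[CH:7]/C=O`, with a double bond between C7 and C8. C8 bears a methyl group and one hydrogen, C7 bears a formyl group and one hydrogen, and the methyl and formyl groups are trans across that double bond as drawn. The new bond C4-C8 links the two carbons that carry methyl groups. The new bond N2-C7 links the terminal nitrogen to the carbon that carries the formyl group. C4-N5 drops to a single bond, and C8-C7 drops to a single bond. Between N5 and N2 a double bond is drawn on each side of the arrow. At the saddle point the reacting atoms form a ring of five atoms, and the carbonyl of the formyl group is s-cis to the reacting C7-C8 double bond. The product, `C[C@H:8]1[C@@H:4](C)[N:5]=[N:2][C@@H:7]1C=O`, is a new five-membered ring that holds both nitrogens and carries no formal charge, with C4, C7 and C8 as stereocentres: methyl groups on C4 and C8, the formyl group on C7. Counted from the separated molecules: electronic energies, gas phase, geometries from B3LYP-D3(BJ)/def2-SVP throughout. 6.0 kcal/mol at B3LYP-D3(BJ)/def2-SVP, 8.9 kcal/mol at B3LYP-D3(BJ)/def2-TZVP: this step's barrier moves by +2.9 kcal/mol between the two. Its class, 633 steps computed alike, has a median of +2.9 kcal/mol for that change, with eight of ten from +2.1 kcal/mol to +4.3 kcal/mol: this step lies inside that span. In eight of ten or more of these steps the class's median, added to the barrier at B3LYP-D3(BJ)/def2-SVP, gave the barrier at B3LYP-D3(BJ)/def2-TZVP to within 1.4 kcal/mol: on a next step of the class computed alike allow for that much. Held against this step: the sum, 8.9 kcal/mol, lies 0.0 kcal/mol from the barrier at B3LYP-D3(BJ)/def2-TZVP, 8.9 kcal/mol: inside the allowance.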